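Which bonds have to be made and broken in `C[c:5]1oc(=O)[cH:4][cH:7][cH:8]1.OC[C:9]#[CH:1]>>C[C@@:5]12OC(=O)[C@@H:4]([CH:7]=[CH:8]1)[CH:1]=[C:9]2CO`, and between which labelled atoms?

The step drawn here, read from left to right, is a Diels-Alder reaction of a 2-pyrone with an alkyne.

Two bonds form, C4-C1 and C5-C9, and no bond is drawn as breaking.

What are the two molecules on the left? One is the pyrone, a six-membered ring of five carbons and one oxygen, with the carbonyl carbon next to the ring oxygen. The other is a three-carbon alcohol whose triple bond lies between C1 and C9, at the end of the chain.

What sits at the reacting atoms? C5 carries the methyl group and the ring oxygen. C4 carries a hydrogen and is joined to the carbonyl carbon. C9 carries the hydroxymethyl group, and C1 carries a hydrogen.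

What becomes of the neighbouring bonds? In the pyrone as drawn, C4-C7 and C8-C5 are double bonds, and each drops to a single bond. C7-C8 rises to a double bond. The triple bond C1-C9 becomes a double bond.

What is the molecule on the right? It is a single bicyclic ester in which C4 and C5 are the bridgeheads. Three bridges link them: C7 and C8, C1 and C9, and the carbonyl carbon with the ring oxygen.

One set of geometries, optimised at B3LYP-D3(BJ)/def2-SVP, serves both levels; electronic energies in the gas phase are used throughout; by reaction energy is meant the difference between the separate, relaxed molecules of the two sides.

This step's reaction energy is -37.4 kcal/mol at B3LYP-D3(BJ)/def2-SVP and -38.9 kcal/mol at ωB97M-V/def2-TZVP, a shift of -1.5 kcal/mol.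

In this class, with 389 steps counted, shifts run from -3.2 kcal/mol to -1.2 kcal/mol in eight cases of ten, with a median of -2.1 kcal/mol; among those counted, this step lies inside that span.

Given a further step of the class, take 2.1 kcal/mol off its reaction energy at B3LYP-D3(BJ)/def2-SVP to estimate the one at ωB97M-V/def2-TZVP, allowing 1.1 kcal/mol, as far as that span reaches from the median; the margin tells how well the one level can stand in for the other in this class, not how accurate either is.

Worked on this step, -37.4 kcal/mol less 2.1 kcal/mol makes -39.5 kcal/mol; the calculation at ωB97M-V/def2-TZVP has -38.9 kcal/mol; 0.6 kcal/mol apart, inside the margin.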